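`[CH:5]#[N+:4][S-:3].C[C:9](C)=[CH:6]c1cccc(F)c1>>C[C:9]1(C)[CH:5]=[N:4][S:3][C@@H:6]1c1cccc(F)c1`

`[CH:5]#[N+:4][S-:3].C[C:9](C)=[CH:6]C=O>>C[C:9]1(C)[CH:5]=[N:4][S:3][C@@H:6]1C=O`

Each of the two reactions drawn here, read from left to right, is a 1,3-dipolar cycloaddition of a nitrile sulfide to an alkene.

One thing differs between these two drawings: the group on C6, a 3-fluorophenyl ring in the 3-fluorophenyl member and a formyl group in the formyl member. That group sits directly on C6, an atom that gains a new bond. The nitrile sulfide is the same small molecule in both: C5 carries one hydrogen and a triple bond to N4, and S3 hangs on N4, with the plus charge drawn on N4 and the minus charge on S3. The alkene has its double bond between C9 and C6; C9 carries two methyl groups, and C6 carries one hydrogen and the changed group. In the 3-fluorophenyl member the fluorine sits on the ring, meta to the carbon attached to C6; in the formyl member the carbonyl carbon is bonded straight to C6. In both members two bonds form: C5-C9 and S3-C6. C9-C6 drops to a single bond, C5-N4 is drawn triple in the nitrile sulfide and double in the product, and no bond breaks entirely. The products are five-membered rings of S3, N4, C5, C9 and C6, with no formal charges, two methyl groups on C9, and the changed group on C6, now a stereocentre.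

Each structure is optimised at B3LYP-D3(BJ)/def2-SVP, and the harmonic frequencies are computed on it at the same level; gaps of 1.0 kcal/mol or less are left uncalled; the level and the medium stay the same throughout: B3LYP-D3(BJ)/def2-SVP, in the gas phase; either member's barrier starts from the separated molecules; 298.15 K and 1 atm, ideal gas, are the conditions of the free energies; at the saddle point the two molecules move as one: of two molecules' translation and rotation only one molecule's is left, and the free energy counts that loss where the electronic energy does not.

The 3-fluorophenyl member's barrier stands at 6.3 kcal/mol and the formyl member's at 4.2 kcal/mol in electronic energy; the gap is 2.1 kcal/mol, and the lower barrier is the formyl member's.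

The barriers in free energy are 18.5 kcal/mol for the 3-fluorophenyl member and 17.1 kcal/mol for the formyl member: the two lie 1.4 kcal/mol apart, and the formyl member has the lower barrier.

The barriers move by +12.2 kcal/mol for the 3-fluorophenyl member and by +12.9 kcal/mol for the formyl member between electronic energy and free energy; the formyl member's barrier less the 3-fluorophenyl member's makes a gap of -2.1 kcal/mol before the change and of -1.4 kcal/mol after, a move of 0.7 kcal/mol.

For the 522 pairs counted in this class, which 364 reactions make up, a single barrier moves by a median of 13.0 kcal/mol, the gap of a pair by a median of 0.5 kcal/mol, signs left aside; eight of ten gaps stay within 1.0 kcal/mol; counted over the 284 pairs whose gap is called in electronic energy: the same order in free energy in 229, the other order in 1, too close to call in 54; the count takes in this pair too.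

If a further pair of this class is in question, the estimate of the gap in free energy is the gap in electronic energy, to within 1.0 kcal/mol in eight cases of ten; a single barrier is another matter: its median move, 13.0 kcal/mol, is at least twice the gap's, 0.5 kcal/mol; what is counted is what the change of the kind of energy does to a pair's gap, not the error of the harmonic treatment.

The gap of this pair moves by 0.7 kcal/mol, which lies within the 1.0 kcal/mol that covers eight cases of ten; and the order stands: the lower barrier is the formyl member's in electronic energy and in free energy.

How often such an estimate holds was counted on some computed cases of the class; for further cases it may hold less often.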